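Look at what sits on the reacting atoms in `C[CH3:4].CC(=O)[N:3]=[C:9]=N>>[H]/N=[C:9](/[NH:3]C(C)=O)[CH2:4]C`: a methyl group on C4, an acetyl group on N3, and a further nitrogen on C9. Sorted by what happens to the bonds, this step stands with steps that start from two molecules, from a public data set, recomputed at one level, in which likewise a carbon-carbon bond forms, a hydrogen-nitrogen bond forms, a carbon-hydrogen bond breaks and a carbon-nitrogen double bond becomes a single bond. For the class it counts which bonds change and which of them share an atom, nothing else in the molecules; no member has more than 10 non-hydrogen atoms.

What are the two molecules? The one on the left is ethane: C4 is one of its two carbons, and H4 is one of the three hydrogens on that carbon. The one on the right is a short open chain. N3 is double-bonded to C9, and C9 is double-bonded in turn to a terminal nitrogen that carries one hydrogen. The carbonyl carbon of the acetyl group is joined directly to N3. Does either molecule carry a formal charge? Neither does, as drawn.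

Which bonds change? H4 passes from carbon to nitrogen: C4-H4 breaks and N3-H4 forms. C4-C9 forms as the new carbon-carbon bond, and N3-C9 drops to a single bond. At the saddle point, C4, H4, N3 and C9 make up a ring of four atoms. And what is new in the product? C9 now bears an ethyl group through C4, and N3 now bears the former H4 beside its acetyl group.

In this class two molecules meet at the saddle point; level, geometries and harmonic frequencies: B3LYP-D3(BJ)/def2-SVP, gas phase; both barriers count from the separated molecules. The energy that vibrations keep at absolute zero, the zero-point energy, differs between starting point and saddle point: that difference is added to the electronic barrier. In electronic energy the barrier is 68.4 kcal/mol, with zero-point energy 66.4 kcal/mol: this step's correction comes to -2.0 kcal/mol. 75 of this class's steps give a median correction of -1.8 kcal/mol; their middle four fifths span -2.5 kcal/mol to -0.5 kcal/mol; the step told here lies inside that range. The rule to carry over: electronic barrier less 1.8 kcal/mol gives the barrier with zero-point energy, within 1.3 kcal/mol for at least four in five counted steps. Checked on this step itself: 66.6 kcal/mol from the rule, 66.4 kcal/mol from the calculation, a distance of 0.2 kcal/mol, inside the margin.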